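The rings first, as they carry the whole story. `c1nc2n(CCN3CCCCC3)n[cH:4][c:6]2[c:8](-[c:3]2[c:5]([CH3:2])no[c:7]2[CH3:1])[n:9]1`, molecule A, has a six-membered ring with two nitrogens fused to a five-membered ring with two nitrogens; a two-carbon chain leaves that five-membered ring and ends at the nitrogen of a piperidine. At C8 of the six-membered ring a single bond runs to C3 of a third aromatic ring, a five-membered one with oxygen and nitrogen side by side. `c1c[c:17]([CH3:15])[n:10](-[c:12]2[n:14]cnc3n(CCN4CCCCC4)n[cH:16][c:18]32)[c:13]1[CH3:11]`, molecule B, keeps the same fused pair and the same chain, but here C12 of the six-membered ring is bonded to N10, the nitrogen of a pyrrole ring.

The source of both energies and geometries is OrbMol v2, a neural network potential. Each compound, then, has one ring hanging off the fused core by one bond, and that bond is the moving part. In each the step is the passage of two linked aromatic rings through one plane. Alike in both: the same core position holds the axis, a five-membered ring sits at its far end, and the flanking groups are of the same kind. What changes is the atom at the far end, carbon in the first compound and nitrogen in the second, along with the oxygen that only the first carries in its ring. These molecules differ in more than the groups beside the axis.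

Take the first compound edge by edge. Next to the axis of molecule A, C6 belongs to a fused ring, N9 is bare, C5 bears a methyl group and C7 bears a methyl group. Going through the plane brings C5 of molecule A past N9 and C7 past C6. At the saddle point the twist about C3-C8 of molecule A comes to 1°; it is about 40° in the form it leaves and about 40° in the form it reaches. The torsion angle C5-C3-C8-C6 of molecule A is -179° at the saddle point. Where C5 of molecule A passes N9, H2···N9 closes to 2.68 Å at the saddle. On the edge where C7 of molecule A faces C6, the closest contact at the saddle point is H1···H4 at 2.10 Å. C3-C8 of molecule A is 1.46 Å in the form it leaves, 1.47 Å at the saddle point and 1.46 Å in the form it reaches. The angle C3-C8-C6 of molecule A reads 127° in the transition state, against 123° in the form it leaves and 123° in the form it reaches. The energy side comes next. Numbers mean gas-phase electronic energy, measured from the first minimum. The turn takes a climb of 3.4 kcal/mol to the saddle point for molecule A. One starting conformer of each molecule was followed. The end of molecule A lies at 0.2 kcal/mol against the start, which counts as level. The potential was fitted to ωB97M-V in def2-TZVPD.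

Now the second compound, where the pyrrole ring sits on the core through its nitrogen. Around N10-C12 of molecule B, C13 bears a methyl group, C17 bears a methyl group, C18 belongs to a fused ring and N14 is bare. In the flat form of molecule B C13 lines up with N14, and C17 with C18. The twist about N10-C12 of molecule B reads 0° in the transition structure, against about 55° in the form it leaves and about 55° in the form it reaches. The torsion angle C13-N10-C12-C18 of molecule B measures 180° in the transition structure. Where C13 of molecule B passes N14, H11···N14 closes to 2.50 Å at the transition state. Where C17 of molecule B passes C18, H15···H16 closes to 1.96 Å in the transition state. N10-C12 of molecule B moves from 1.40 Å through 1.41 Å at the transition state to 1.40 Å. The angle C13-N10-C12 of molecule B moves from 125° through 123° at the transition state to 125°. This motion costs a 10.2 kcal/mol barrier for molecule B. A single saddle point was computed in each molecule, and more may exist. The end of molecule B lies at 0.4 kcal/mol against the start, which counts as level. Set side by side, which of the two turns over the lower barrier? Molecule A passes over a barrier 6.8 kcal/mol lower than that of molecule B.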